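The reaction as drawn is `C1CC1[N+:2](=[CH2:6])[O-:9].FC(F)(F)[CH:8]=[CH2:5]>>FC(F)(F)[C@H:8]1[CH2:6][N:2](C2CC2)[O:9][CH2:5]1`. N2 carries a cyclopropyl ring and stands between the methylene carbon C6 and O9, which bears the formal negative charge. On the other partner, C8 carries the trifluoromethyl group and C5 is a bare methylene end.

The step drawn here, read from left to right, is a 1,3-dipolar cycloaddition of a nitrone to an alkene.

Which bonds change? C6-C8 forms and O9-C5 forms, and these two close a ring of five atoms: N2, O9, C5, C8 and C6. C6-N2 drops to a single bond, and C8-C5 drops to a single bond.

What would one forecast for the barrier from these structures alone? The forecaster reasoned that the trifluoromethyl group would lower the empty pi level of the alkene and ease its pairing with the nitrone. The forecaster judged this gain moderate for an alkene without a conjugated acceptor group. The forecaster argued that the new bond at the substituted carbon C8 would add a small cost. The forecaster concluded that the barrier should stand somewhat raised.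

And how much energy should the step release? The forecaster reasoned that trading two pi bonds for two sigma bonds in a ring of five atoms should make the step clearly exothermic. The forecaster assumed that the trifluoromethyl group would weaken this only slightly.

How high is the saddle point, then? Here the level is ωB97M-V/def2-TZVP//B3LYP-D3(BJ)/def2-SVP in the gas phase, energies are told in electronic energy and a barrier is measured from the separated molecules, save where something else is named. The calculation arrives at a barrier of 9.6 kcal/mol in electronic energy above the separated molecules at ωB97M-V/def2-TZVP//B3LYP-D3(BJ)/def2-SVP in the gas phase. For the climb itself, the blind forecast of 14.5 kcal/mol for the barrier in electronic energy above the separated molecules at ωB97M-V/def2-TZVP//B3LYP-D3(BJ)/def2-SVP in the gas phase turned out 4.9 kcal/mol too high.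

Does the count depend on where it starts? The two partners also form a complex, and from that minimum the computed figure is a barrier of 15.4 kcal/mol in electronic energy above the complex of the two partners at ωB97M-V/def2-TZVP//B3LYP-D3(BJ)/def2-SVP in the gas phase.

How far apart do the two zeros stand on the level of the geometries? Counted from the complex of the two partners the barrier in electronic energy at B3LYP-D3(BJ)/def2-SVP in the gas phase is 8.3 kcal/mol higher than counted from the separated molecules. The depth of the complex is no sharp number here: in a double-zeta basis close partners borrow each other's basis functions, and that lowers both the complex and the transition state by a few kcal/mol against the separated molecules.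

What do other levels make of the same structures? The barrier in electronic energy above the separated molecules in the gas phase, always with the saddle point and the minima on both sides as optimised at B3LYP-D3(BJ)/def2-SVP, comes to 4.0 kcal/mol at B3LYP-D3(BJ)/def2-SVP, 9.5 kcal/mol at ωB97X-D/6-311+G(d,p), 11.5 kcal/mol at ωB97X-D/def2-TZVP and 9.6 kcal/mol at ωB97M-V/def2-TZVP. From B3LYP-D3(BJ)/def2-SVP to ωB97X-D/6-311+G(d,p)//B3LYP-D3(BJ)/def2-SVP the barrier, counted from the separated molecules, rises by 5.5 kcal/mol; both barriers are in electronic energy in the gas phase. From B3LYP-D3(BJ)/def2-SVP to ωB97X-D/def2-TZVP//B3LYP-D3(BJ)/def2-SVP the barrier, counted from the separated molecules, rises by 7.5 kcal/mol; both barriers are in electronic energy in the gas phase.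

Where does the step lead? The path has a reaction energy of -26.1 kcal/mol in electronic energy between the minima at the two ends of the path at ωB97M-V/def2-TZVP//B3LYP-D3(BJ)/def2-SVP in the gas phase. It also has a reaction energy of -20.9 kcal/mol in electronic energy between the minima at the two ends of the path at B3LYP-D3(BJ)/def2-SVP in the gas phase. The step has a reaction energy of -36.9 kcal/mol in electronic energy between the separate, relaxed molecules of the two sides at ωB97M-V/def2-TZVP//B3LYP-D3(BJ)/def2-SVP in the gas phase. The blind forecast of -27.0 kcal/mol for the reaction energy in electronic energy between the separate, relaxed molecules of the two sides at ωB97M-V/def2-TZVP//B3LYP-D3(BJ)/def2-SVP in the gas phase turned out 9.9 kcal/mol too high.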